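What sits on the reacting atoms? In `F/[CH:3]=[CH:7]/[CH:2]=[CH2:8]` the four carbons C3, C7, C2 and C8 make a chain of alternating double and single bonds. C3 bears a fluorine atom, and C8 is a plain methylene end. In `O=C/[CH:6]=[CH:9]/C(F)(F)F` the double bond joins C6 and C9. C6 bears the aldehyde group, and C9 bears the trifluoromethyl group.

Which bonds must change to reach `O=C[C@@H:6]1[CH2:8][CH:2]=[CH:7][C@H:3](F)[C@H:9]1C(F)(F)F`? C8-C6 forms and C3-C9 forms, so a ring of six carbons closes in the product. Inside that ring C2-C7 rises to a double bond. C8-C2 drops to a single bond, C7-C3 drops to a single bond, and C6-C9 drops to a single bond. The fluorine on C3 and the trifluoromethyl group on C9 end up on neighbouring ring carbons. The saddle point studied is the endo one, with the aldehyde's carbonyl group s-cis to the C6-C9 double bond, and its reacting atoms form a ring of six atoms.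

How high would one place the barrier from the structures alone? The forecaster reasoned that the aldehyde and the trifluoromethyl group both pull electron density from the alkene. It reasoned that the fluorine gives by its lone pair and takes inductively, so that the four-carbon partner should be only mildly activated. The forecaster pictured an uneven transition state with a cost from the two fluorinated groups coming next to each other, and it expected a barrier typical of activated enals with simple dienes.

How much energy would be set free? The forecaster argued that two pi bonds would turn into two sigma bonds, which should make the reaction strongly downhill. It expected eclipsed neighbours on the ring and the lost conjugation of fluorine with its alkene to take something off that, but it was mistaken about the eclipsing, as these neighbours are roughly staggered in a half-chair cyclohexene.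

Now an energy is needed, and its convention comes with it: what follows is electronic energy at ωB97M-V/def2-TZVP on geometries from B3LYP-D3(BJ)/def2-SVP in the gas phase wherever nothing else is named, with each barrier counted from the separated molecules.

How high is the barrier in the calculation? The saddle point has a barrier in electronic energy above the separated molecules at ωB97M-V/def2-TZVP//B3LYP-D3(BJ)/def2-SVP in the gas phase that comes to 14.9 kcal/mol. The blind forecast of 20.0 kcal/mol for the barrier in electronic energy above the separated molecules at ωB97M-V/def2-TZVP//B3LYP-D3(BJ)/def2-SVP in the gas phase lies 5.1 kcal/mol over the calculated value.

What does ring closure give back? The product side stands at a reaction energy in electronic energy between the separate, relaxed molecules of the two sides at ωB97M-V/def2-TZVP//B3LYP-D3(BJ)/def2-SVP in the gas phase that comes to -47.2 kcal/mol. On this quantity, the blind forecast of -31.0 kcal/mol for the reaction energy in electronic energy between the separate, relaxed molecules of the two sides at ωB97M-V/def2-TZVP//B3LYP-D3(BJ)/def2-SVP in the gas phase lies 16.2 kcal/mol over the calculated value.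

What do other levels make of the same geometries? Side by side, the barrier in electronic energy above the separated molecules in the gas phase, always with the saddle point and the minima on both sides as optimised at B3LYP-D3(BJ)/def2-SVP, comes to 7.3 kcal/mol at B3LYP-D3(BJ)/def2-SVP, 13.2 kcal/mol at B3LYP-D3(BJ)/def2-TZVP, 11.5 kcal/mol at M06-2X/6-311+G(d,p), 15.3 kcal/mol at ωB97X-D/6-311+G(d,p) and 14.9 kcal/mol at ωB97M-V/def2-TZVP. Against the geometry's own level, going from B3LYP-D3(BJ)/def2-SVP to B3LYP-D3(BJ)/def2-TZVP//B3LYP-D3(BJ)/def2-SVP, in electronic energy in the gas phase, raises the barrier, counted from the separated molecules, by 5.8 kcal/mol. With another functional, going from B3LYP-D3(BJ)/def2-SVP to M06-2X/6-311+G(d,p)//B3LYP-D3(BJ)/def2-SVP, in electronic energy in the gas phase, raises the barrier, counted from the separated molecules, by 4.2 kcal/mol. For the third, going from B3LYP-D3(BJ)/def2-SVP to ωB97X-D/6-311+G(d,p)//B3LYP-D3(BJ)/def2-SVP, in electronic energy in the gas phase, raises the barrier, counted from the separated molecules, by 7.9 kcal/mol.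

What does a surrounding medium do? For toluene, going from the gas phase to the SMD (solvation model based on density) continuum model of toluene at B3LYP-D3(BJ)/def2-SVP, in electronic energy, moves the barrier, counted from the separated molecules, by 0.4 kcal/mol, which counts as about the same. For acetonitrile, going from the gas phase to the SMD (solvation model based on density) continuum model of acetonitrile at B3LYP-D3(BJ)/def2-SVP, in electronic energy, moves the barrier, counted from the separated molecules, by 0.3 kcal/mol, which counts as about the same.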